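Start with what you can read off the drawing: `Cc1ccc([C@H:4](C)[c:6]2[n:2][o:3][c:7](=O)[o:8]2)cc1>>Cc1ccc([C@H:4](C)[N:2]=[C:6]=[O:8])cc1.O=[C:7]=[O:3]`. The left side holds a five-membered ring with a carbonyl group on it. C4 carries a methyl group, a hydrogen and a para-methylphenyl ring, and it is joined to C6 of that ring. C6 has N2 and O8 as its ring neighbours. N2 is bonded to O3, and O3 and O8 both sit on C7, which also bears the carbonyl oxygen. On the right stand two molecules: N2 carries C4 and a double bond to C6, C6 has a double bond to O8, and C7 sits in carbon dioxide with O3. As drawn, from left to right, this step is a loss of carbon dioxide from a dioxazolone to an isocyanate (the Lossen type).

Which bonds change as drawn? C4-N2 forms, while C4-C6, N2-O3 and C7-O8 break. So C4 changes its partner from C6 to N2.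

From the structures alone, a forecaster expected N2-O3 to give way at the start. The forecaster expected the cleavage of N2-O3 to set the barrier. It reasoned that the benzylic group on C4 should migrate readily. It thought that C4 would bridge C6 and N2 at the transition state. The forecaster expected C4-C6 to break ahead of the completion of C4-N2. The transition state would sit roughly midway between reactant and product. The forecaster concluded that the path would run in two stages through one saddle. The ring would open at nitrogen, then the shift and the loss of carbon dioxide would finish on the far side.

Now to the calculation, following the path from the reactant end. Barriers are counted from the minimum at the reactant end of the path; unless something else is named they are given in electronic energy, in the gas phase, at B3LYP-D3(BJ)/def2-SVP. Throughout, bond orders are Wiberg bond orders in the IAO basis. Keep your eye on C4 and N2, and on the ring bonds N2-O3 and C7-O8. 2% into the stretch of the path in which the bonds change, the electronic energy at B3LYP-D3(BJ)/def2-SVP in the gas phase stands at 7.9 kcal/mol above the minimum at the reactant end of the path; C4-N2 is 2.42 Å long (bond order 0.01), C4-C6 is 1.53 Å long (0.97), N2-O3 is 1.49 Å long (0.92), C7-O8 is 1.56 Å long (0.78).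

Where does the transition state lie? The transition state comes at 33% of the stretch of the path in which the bonds change. The blind forecast that the transition state would be central holds: judged by how far the bond changes have come, the transition state is central.

How high is that saddle? The climb comes out as a 35.9 kcal/mol barrier in electronic energy above the minimum at the reactant end of the path at B3LYP-D3(BJ)/def2-SVP in the gas phase. Beside it stands a 40.8 kcal/mol barrier in electronic energy above the minimum at the reactant end of the path at ωB97M-V/def2-TZVP//B3LYP-D3(BJ)/def2-SVP in the gas phase. For the height, the blind forecast of 33.0 kcal/mol for the barrier in electronic energy above the minimum at the reactant end of the path at B3LYP-D3(BJ)/def2-SVP in the gas phase lies 2.9 kcal/mol under the calculated value.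

Do the bonds change together or one after the other? Along the path N2-O3 changes before C4-N2, and along the path N2-O3 changes before C4-C6. Likewise, along the path C7-O8 changes before C4-N2, and along the path C7-O8 changes before C4-C6.

And the two bonds at C4? C4-C6 is half changed at 52% of the stretch of the path in which the bonds change, and C4-N2 is half changed at 66% of that stretch. The blind forecast that C4-C6 would change before C4-N2 along the path has the numbers leaning in its favour: they put C4-C6 ahead, though not by enough on every measure for a firm call. The shape of the path comes next: the forecast that the path would run in two stages does not hold: the path has a single stage.

Now look again at C4-N2 and C4-C6. 76% into the stretch of the path in which the bonds change, the electronic energy at B3LYP-D3(BJ)/def2-SVP in the gas phase stands at 0.7 kcal/mol above the minimum at the reactant end of the path; C4-N2 is 1.82 Å long (bond order 0.61), C4-C6 is 2.01 Å long (0.18), N2-O3 is 2.64 Å long (0.00), C7-O8 is 2.51 Å long (0.01).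

At 76% of that stretch the path is not yet at its end: the energy there lies 47.1 kcal/mol above the minimum at the product end of the path. The calculation gives a reaction energy in electronic energy between the minima at the two ends of the path at B3LYP-D3(BJ)/def2-SVP in the gas phase that comes to -46.4 kcal/mol.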